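Begin with the groups that the drawing puts on the reacting atoms: `C[Si:3](C)(C)[N:4](c1cccc(Cl)c1)[CH:6]=[O:7]>>C[Si:3](C)(C)[O:7]/[CH:6]=[N:4]/c1cccc(Cl)c1`. On the left, N4 carries three partners: Si3, the formyl carbon C6, and a benzene ring with a chlorine at the meta position. Si3 is a trimethylsilyl silicon, with three methyl groups and N4 as its four neighbours. C6 carries one hydrogen, a single bond to N4 and a double bond to O7. O7 is the carbonyl oxygen, and C6 is its one neighbour. The molecule on the left is therefore a formamide with a silyl group and an aryl ring on its nitrogen. The molecule on the right is a silyl formimidate, with the same atoms joined in a different order.

As drawn, from left to right, this step is a 1,3-shift of a silyl group from nitrogen to oxygen.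

Now take the bonds one at a time. The Si3-O7 bond forms. The Si3-N4 bond breaks. The N4-C6 bond rises to a double bond. The C6-O7 bond drops to a single bond. That is one bond made, one bond lost and two bonds changing order, and all four lie among the same four atoms: Si3, N4, C6 and O7. Nothing enters from outside and nothing leaves, so the two sides of the arrow are isomers.

Next, read the right-hand side atom by atom. Si3 keeps its three methyl groups and now has O7 as its fourth neighbour. O7 stands between Si3 and C6, joined to each by a single bond. C6 keeps its hydrogen and now carries a double bond to N4. N4 keeps the aryl ring and has C6 as its other neighbour. The chlorine stays at the meta position of the ring, and the ring stays on N4 from one end of the step to the other. The chlorine is bonded to the ring carbon alone, and the methyl groups are bonded to Si3 alone. The hydrogen on C6 stays in place as well. The silicon with its three methyl groups is the one unit that changes its place in the molecule, moving from the nitrogen end of the N4-C6-O7 chain to the oxygen end.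

Energies are electronic, at B3LYP-D3(BJ)/def2-SVP in the gas phase, counted from the minimum at the reactant end of the path; how far a bond has come means the share made of its change in Wiberg bond order between the path's two ends.

20.1 kcal/mol is the barrier, +2.2 kcal/mol the reaction energy.

The saddle point in numbers: Si3-O7 2.05 Å (bond order 0.37) and Si3-N4 2.09 Å (bond order 0.43).

The 46 steps of its class, computed alike, have a median of 51% for how far the two forming and breaking bonds have come at the saddle point, and eight of ten lie between 48% and 55%; here it is 48% on the mean: this step lies at the lower edge of that span, within a point of its end.

Halved at the median of their reaction energies, +9.2 kcal/mol, these steps show a median of 49% at the saddle points of the less uphill half and of 53% in the other half: in this class the bonds have come less far at the saddle points of the less uphill steps; this step is of the less uphill half.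

Three classes computed alike, in the order of their median reaction energies, each with that median and with the median of how far the bonds have come at its saddle points: 120 steps of the kind a 1,3-dipolar cycloaddition of an azomethine imine to an alkene: -37.5 kcal/mol, 31%; 434 steps of the kind a 1,3-dipolar cycloaddition of an azide to an alkene: -21.0 kcal/mol, 35%; this step's own class, 46 steps: +9.2 kcal/mol, 51%.

A next step of this step's class has 4 points to allow for around the class's median: eight of ten or more of its steps keep within that; less far the less uphill that next step is.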